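Look at `CC(=O)/[CH:8]=[N+:1](\C)[CH2-:5].CO/[CH:7]=[CH:2]/C>>CO[C@@H:7]1[C@H:8](C(C)=O)[N:1](C)[CH2:5][C@H:2]1C`: you have to make two bonds, C8-C7 and C5-C2, and no bond is drawn as breaking. On the alkene side, C7-C2 drops to a single bond, and in the other partner so does C8-N1. Now read the partners one at a time. In `CC(=O)/[CH:8]=[N+:1](\C)[CH2-:5]`, N1 carries the formal plus charge, C5 carries the formal minus charge, and C8 bears a carbonyl group that takes no part in the bond making. The drawn product, `CO[C@H]1[C@H](C)CN(C)[C@H]1C(C)=O`, is a five-membered ring with one nitrogen in it.

Here is the one change. The methoxy member uses the alkene `CO/[CH:7]=[CH:2]/C`, and the hydroxymethyl member uses `C/[CH:2]=[CH:7]/CO`. In both alkenes C2 bears a methyl group, and the partner with the charged nitrogen stays as it is. Where does the varied group sit? Directly on a reacting atom: C7 is the carbon that takes on the new bond C8-C7. In the methoxy member an oxygen is attached to C7, and in the hydroxymethyl member a carbon is.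

That leaves you with three questions. What does the swap do to the barrier? What happens at C8-C7, the bond on the changed atom, and then at C5-C2, out on the alkene's other carbon? And where does the step end?

Take the barrier now, and fix the convention for the energies: unless the sentence names something else, read every energy as electronic energy at ωB97M-V/def2-TZVP on geometries from B3LYP-D3(BJ)/def2-SVP in the gas phase and every barrier as measured from the separated molecules. In the calculation, going from the methoxy member to the hydroxymethyl member lowers the barrier in electronic energy above the separated molecules at ωB97M-V/def2-TZVP//B3LYP-D3(BJ)/def2-SVP in the gas phase by 5.2 kcal/mol, from 7.3 kcal/mol to 2.1 kcal/mol.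

Now go to the transition states. The one for the methoxy member is exo, with the carbonyl group on C8 s-cis to the reacting C8-N1 double bond, and the one for the hydroxymethyl member is exo with that carbonyl group s-cis too. Endo and exo go by the alkene's methyl group here, and not by the group that is varied. How long are the two new bonds at this point? In the optimised structures, C8-C7 at the transition state of the methoxy member, 2.57 Å, is longer than C5-C2, 2.16 Å. Turn to the other member: C5-C2 at the transition state of the hydroxymethyl member, 2.18 Å, is shorter than C8-C7, 2.57 Å.

Which new bond has come further? You need one definition for that: bond orders are Wiberg bond orders in the IAO basis, at B3LYP-D3(BJ)/def2-SVP. For the methoxy member the answer is clear: at the transition state of the methoxy member, C5-C2 is further along than C8-C7. Now put the two members beside each other: the two members are about the same in the C8-C7 distance, the C5-C2 distance, the mean share of their change in bond order that the two forming bonds have made and the synchronicity, all at the transition state. And where on the path do these structures stand? The calculation says that the transition state is early in both members.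

Where does the step end? For the two ring products, the reaction energy in electronic energy between the separate, relaxed molecules of the two sides at ωB97M-V/def2-TZVP//B3LYP-D3(BJ)/def2-SVP in the gas phase for the hydroxymethyl member, -63.0 kcal/mol, is lower than that for the methoxy member, -57.8 kcal/mol.

You can also read the pair of barriers with the method that produced the geometries: the barrier in electronic energy above the separated molecules at B3LYP-D3(BJ)/def2-SVP in the gas phase for the hydroxymethyl member, -4.0 kcal/mol, is lower than that for the methoxy member, 2.5 kcal/mol.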